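Bonds that change in `C[C@@H:5]([O:3][CH:6]=[CH2:7])[C:2]#[C:9]C(F)(F)F>>C[CH:5]=[C:2]=[C:9](C(F)(F)F)[CH2:7][CH:6]=[O:3]`: C7-C9 has to form and O3-C5 has to break. C7 is the methylene end of the vinyl group on O3, and C9 is the alkyne carbon that bears the trifluoromethyl group. C5 carries the methyl group, a hydrogen and O3, and it is joined to the alkyne through C2. As drawn, C6-O3 rises to a double bond, C7-C6 drops to a single bond, C2-C9 drops from a triple to a double bond and C5-C2 rises to a double bond. Counting C5, O3, C6, C7, C9 and C2, the reacting atoms form a ring of six atoms at the transition state.

The step drawn here, read from left to right, is a propargyl Claisen-type [3,3]-sigmatropic rearrangement to an allene. In the computed transition state, the group on the carbon losing its bond to oxygen is pseudo-equatorial: seen along the breaking bond, it lies farther than that carbon's hydrogen from the carbon beyond the oxygen; the pseudo-axial arrangement was not computed, so this barrier is that of the pseudo-equatorial arrangement alone and is not shown to be the reaction's lowest.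

Open questions for this one saddle point: how high is the barrier? Does that figure stay put from one kind of energy to the next, and from one level to the next? Where does the path end?

The level is ωB97M-V/def2-TZVP//B3LYP-D3(BJ)/def2-SVP in the gas phase and the energies are given in electronic energy, unless something else is named; a barrier is counted from the reactant at its lowest located minimum. The bare electronic energy comes first, and the calculation has a barrier in electronic energy above the reactant at its lowest located minimum at ωB97M-V/def2-TZVP//B3LYP-D3(BJ)/def2-SVP in the gas phase that comes to 28.6 kcal/mol. With zero-point energy included, the saddle point carries a barrier in electronic energy with zero-point energy above the reactant at its lowest located minimum at ωB97M-V/def2-TZVP//B3LYP-D3(BJ)/def2-SVP in the gas phase that comes to 27.2 kcal/mol. Enthalpy is next, with a barrier in enthalpy above the reactant at its lowest located minimum at ωB97M-V/def2-TZVP//B3LYP-D3(BJ)/def2-SVP in the gas phase that comes to 26.8 kcal/mol. Free energy in the harmonic treatment brings a barrier in free energy (harmonic, 1 atm) above the reactant at its lowest located minimum at ωB97M-V/def2-TZVP//B3LYP-D3(BJ)/def2-SVP in the gas phase that comes to 29.9 kcal/mol.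

Note to self on the low modes: the treatment after Grimme places each vibration's entropy between that of a harmonic oscillator and that of a free rotor, the softer the vibration, the closer to the rotor, while zero-point energy and enthalpy stay harmonic. Free energy treated this way brings a barrier in free energy (low modes after Grimme, 1 atm) above the reactant at its lowest located minimum at ωB97M-V/def2-TZVP//B3LYP-D3(BJ)/def2-SVP in the gas phase that comes to 28.8 kcal/mol. Now the standard state: the harmonic treatment gives a barrier in free energy (harmonic, 1 M) above the reactant at its lowest located minimum at ωB97M-V/def2-TZVP//B3LYP-D3(BJ)/def2-SVP in the gas phase that comes to 29.9 kcal/mol. The low-mode treatment at that standard state gives a barrier in free energy (low modes after Grimme, 1 M) above the reactant at its lowest located minimum at ωB97M-V/def2-TZVP//B3LYP-D3(BJ)/def2-SVP in the gas phase that comes to 28.8 kcal/mol.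

Now the level of theory. On the geometries optimised at B3LYP-D3(BJ)/def2-SVP, the saddle point's and those of the minima on both sides, the barrier in electronic energy above the reactant at its lowest located minimum in the gas phase comes to 24.2 kcal/mol at B3LYP-D3(BJ)/def2-SVP, 24.6 kcal/mol at B3LYP/6-31G(d), 24.5 kcal/mol at B3LYP-D3(BJ)/def2-TZVP, 28.3 kcal/mol at ωB97X-D/6-311+G(d,p) and 28.6 kcal/mol at ωB97M-V/def2-TZVP. Counting from the level of the geometries, going from B3LYP-D3(BJ)/def2-SVP to B3LYP/6-31G(d)//B3LYP-D3(BJ)/def2-SVP, in electronic energy in the gas phase, moves the barrier, counted from the reactant at its lowest located minimum, by 0.4 kcal/mol, which counts as about the same. Next, going from B3LYP-D3(BJ)/def2-SVP to B3LYP-D3(BJ)/def2-TZVP//B3LYP-D3(BJ)/def2-SVP, in electronic energy in the gas phase, moves the barrier, counted from the reactant at its lowest located minimum, by 0.3 kcal/mol, which counts as about the same. Then, going from B3LYP-D3(BJ)/def2-SVP to ωB97X-D/6-311+G(d,p)//B3LYP-D3(BJ)/def2-SVP, in electronic energy in the gas phase, raises the barrier, counted from the reactant at its lowest located minimum, by 4.1 kcal/mol.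

The path ends at `CC=C=C(CC=O)C(F)(F)F`. The step has a reaction energy in electronic energy between the minima at the two ends of the path at B3LYP-D3(BJ)/def2-SVP in the gas phase that comes to -29.2 kcal/mol. It also has a reaction energy in electronic energy between the minima at the two ends of the path at ωB97M-V/def2-TZVP//B3LYP-D3(BJ)/def2-SVP in the gas phase that comes to -28.2 kcal/mol.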